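`CC[C:6]#[N+:4][CH2-:2].CCS[CH:1]=[CH2:3]>>CCS[C@@H:1]1[CH2:2][N:4]=[C:6](CC)[CH2:3]1`

`[CH:6]#[N+:4][CH2-:2].CCS[CH:1]=[CH2:3]>>CCS[C@@H:1]1[CH2:2][N:4]=[CH:6][CH2:3]1`

Read from left to right, both reactions drawn here are of one class: each is a 1,3-dipolar cycloaddition of a nitrile ylide to an alkene.

The ethyl member and the hydrogen member share one alkene partner, ethyl vinyl sulfide, in which C1 carries the ethylthio group and is doubly bonded to the terminal methylene carbon C3. They also share the nitrile ylide skeleton: a methylene end, C2, formally negative, is attached to a formally positive nitrogen, N4, which is triply bonded to the carbon C6. Two bonds form in each reaction: C6-C3 and C2-C1. No bond breaks outright, and C3-C1 drops to a single bond. The one group that is changed sits on C6, an atom that gains a bond: the ethyl member has an ethyl group there, the hydrogen member a hydrogen atom. The ethyl group on sulfur is common to both members. Each product is a neutral five-membered ring of four carbons and one nitrogen. In the ring, C1 bears the ethylthio group, and a carbon-nitrogen double bond takes the place of the triple bond of the drawn ylide. The carbon of that double bond carries the ethyl group in the ethyl member's product and a hydrogen atom in the hydrogen member's product.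

Both levels use one set of geometries, optimised at B3LYP-D3(BJ)/def2-SVP; the numbers compared are electronic energies in the gas phase; either member's barrier starts from the separated molecules; no lower barrier is named where the two lie within 1.0 kcal/mol. For the ethyl member the barrier at M06-2X/def2-TZVP is 4.7 kcal/mol, for the hydrogen member it is 6.2 kcal/mol, a gap of 1.5 kcal/mol with the ethyl member as the lower. The ethyl member comes to a barrier of 4.3 kcal/mol at ωB97M-V/def2-TZVP, the hydrogen member to one of 6.0 kcal/mol; between the two lies a gap of 1.7 kcal/mol, the ethyl member being the lower. Between M06-2X/def2-TZVP and ωB97M-V/def2-TZVP the two barriers move by -0.4 kcal/mol (the ethyl member) and -0.2 kcal/mol (the hydrogen member); taken as the hydrogen member's barrier less the ethyl member's, the gap is +1.5 kcal/mol at M06-2X/def2-TZVP and +1.7 kcal/mol at ωB97M-V/def2-TZVP, a move of 0.2 kcal/mol. Taking the counted pairs of the class together, 72 pairs of 93 reactions, the median size of a barrier's move is 0.3 kcal/mol, that of a gap's move 0.2 kcal/mol; 0.4 kcal/mol or less is the move of eight gaps in ten; the order that is called at M06-2X/def2-TZVP, in 62 pairs, stands at ωB97M-V/def2-TZVP in 59, is turned round in none and is too close to call in 3; the count takes in this pair too. With a further pair of the class in view, take the gap at M06-2X/def2-TZVP as the estimate of the gap at ωB97M-V/def2-TZVP, usually to within 0.4 kcal/mol; the barriers themselves move somewhat further: 0.3 kcal/mol in the median against 0.2 kcal/mol, less than twice as far; none of these numbers says how accurate either level is. For this pair the gap's move is 0.2 kcal/mol: within the 0.4 kcal/mol that covers eight cases of ten; the pair's order holds: the ethyl member has the lower barrier at M06-2X/def2-TZVP and at ωB97M-V/def2-TZVP.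

How often such an estimate holds was counted on some computed cases of the class; for further cases it may hold less often.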